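What do we mean by "the barrier" of this step, when one saddle point can be quoted as several different numbers?

Let's begin with the structures, `C[C:6](=[CH2:5])[C:4](F)=[CH2:2].C/[N:1]=[CH:7]/c1cccnc1>>C[C:6]1=[C:4](F)[CH2:2][N:1](C)[C@@H:7](c2cccnc2)[CH2:5]1`. C6 carries a methyl group and C4 a fluorine, while C2 and C5 are bare methylene ends. In the imine, N1 carries a methyl group and C7 a pyridine ring. C5-C7 and C2-N1 are the new bonds, C7-N1, C2-C4 and C5-C6 drop to single bonds, and C6-C4 rises to a double bond. The step drawn here, read from left to right, is a hetero-Diels-Alder reaction of a diene with a heterodienophile.

What height would one guess from this alone? The forecaster reasoned that neither group on the imine should polarise the carbon-nitrogen double bond strongly, so the imine should be a sluggish dienophile. It thought that the methyl group and the fluorine would leave the diene close to its parent in reactivity. The forecaster expected a barrier above that of an activated all-carbon dienophile. For the overall energy change, the forecaster reasoned that trading two pi bonds for two new single bonds should be clearly downhill. It also thought that the relatively strong carbon-nitrogen pi bond would hold back some of that gain.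

Before any energy, we need a convention: the level is ωB97M-V/def2-TZVP//B3LYP-D3(BJ)/def2-SVP in the gas phase, the energies are given in electronic energy and a barrier is counted from the separated molecules, unless something else is named. On that footing, the calculation gives a barrier of 26.9 kcal/mol at ωB97M-V/def2-TZVP//B3LYP-D3(BJ)/def2-SVP in the gas phase, in electronic energy, above the separated molecules. The blind forecast of 28.0 kcal/mol for the barrier in electronic energy above the separated molecules at ωB97M-V/def2-TZVP//B3LYP-D3(BJ)/def2-SVP in the gas phase turned out 1.1 kcal/mol too high, which counts as a hit.

Now take the starting point of the count. The two partners can also sit together in a complex, and that minimum is a zero of its own. Starting there, the count comes to a barrier of 30.1 kcal/mol at ωB97M-V/def2-TZVP//B3LYP-D3(BJ)/def2-SVP in the gas phase, in electronic energy, above the complex of the two partners. How far apart do the two zeros lie on the geometry's own footing? Counted from the complex of the two partners the barrier in electronic energy at B3LYP-D3(BJ)/def2-SVP in the gas phase is 5.2 kcal/mol higher than counted from the separated molecules. Keep basis-set superposition in mind: with a double-zeta basis, partners that sit close use each other's basis functions, so the complex and the saddle point both come out a few kcal/mol too low relative to the separated molecules.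

Next, keep the structures and change the method. With the saddle point and the minima on both sides kept as optimised at B3LYP-D3(BJ)/def2-SVP, the barrier in electronic energy above the separated molecules in the gas phase comes to 19.9 kcal/mol at B3LYP-D3(BJ)/def2-SVP, 17.9 kcal/mol at PBE0-D3(BJ)/def2-SVP, 27.9 kcal/mol at ωB97X-D/def2-TZVP and 26.9 kcal/mol at ωB97M-V/def2-TZVP. Taking the first of these as the reference, from B3LYP-D3(BJ)/def2-SVP to PBE0-D3(BJ)/def2-SVP//B3LYP-D3(BJ)/def2-SVP the barrier, counted from the separated molecules, falls by 2.0 kcal/mol; both barriers are in electronic energy in the gas phase. Against the same reference, from B3LYP-D3(BJ)/def2-SVP to ωB97X-D/def2-TZVP//B3LYP-D3(BJ)/def2-SVP the barrier, counted from the separated molecules, rises by 8.0 kcal/mol; both barriers are in electronic energy in the gas phase.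

Continuum solvent comes last, and there are four cases to go through. For the first, the barrier, counted from the separated molecules, moves by 0.5 kcal/mol on the way from the gas phase into a conductor-like polarizable continuum model of acetonitrile, at B3LYP-D3(BJ)/def2-SVP, in electronic energy: the two values count as about the same. For the second, the barrier, counted from the separated molecules, moves by 0.3 kcal/mol on the way from the gas phase into the SMD (solvation model based on density) continuum model of acetonitrile, at B3LYP-D3(BJ)/def2-SVP, in electronic energy: the two values count as about the same. The third case is this one: the barrier, counted from the separated molecules, moves by 0.3 kcal/mol on the way from the gas phase into a conductor-like polarizable continuum model of toluene, at B3LYP-D3(BJ)/def2-SVP, in electronic energy: the two values count as about the same. In the fourth, the barrier, counted from the separated molecules, moves by 0.3 kcal/mol on the way from the gas phase into the SMD (solvation model based on density) continuum model of toluene, at B3LYP-D3(BJ)/def2-SVP, in electronic energy: the two values count as about the same.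

That leaves where the step leads. The path ends with a -23.1 kcal/mol reaction energy at ωB97M-V/def2-TZVP//B3LYP-D3(BJ)/def2-SVP in the gas phase, in electronic energy, between the minima at the two ends of the path. The same path shows a -21.2 kcal/mol reaction energy at B3LYP-D3(BJ)/def2-SVP in the gas phase, in electronic energy, between the minima at the two ends of the path. The overall step has a -31.9 kcal/mol reaction energy at ωB97M-V/def2-TZVP//B3LYP-D3(BJ)/def2-SVP in the gas phase, in electronic energy, between the separate, relaxed molecules of the two sides. The blind forecast of -31.0 kcal/mol for the reaction energy in electronic energy between the separate, relaxed molecules of the two sides at ωB97M-V/def2-TZVP//B3LYP-D3(BJ)/def2-SVP in the gas phase turned out 0.9 kcal/mol too high, which counts as a hit. This step's numbers are for its endo transition state.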